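`N#CC[N:9]=[N+:4]=[N-:5].CCC[CH:2]=[CH2:8]`

I start with the bonds. N9-C2 forms. N5-C8 forms. Nothing on the drawn structures breaks outright, but two bonds have to give way inside the partners. C2-C8 drops to a single bond. N4-N5 remains a double bond in the product. N9-N4 drops to a single bond.

Now the molecules. The azide is `N#CC[N:9]=[N+:4]=[N-:5]`. N9 carries the methylene group that bears the cyano group, N4 is the central nitrogen with the formal positive charge, and N5 is the terminal nitrogen with the formal negative charge. The alkene is `CCC[CH:2]=[CH2:8]`. C2 carries the propyl chain, and C8 is the unsubstituted methylene end. The product is `CCC[C@@H:2]1[N:9](CC#N)[N:4]=[N:5][CH2:8]1`. I trace its ring atom by atom: C2, N9, N4, N5, C8, and back to C2. That is a ring of five atoms. The substituted nitrogen ends up next to the substituted carbon, and the terminal nitrogen ends up on the methylene end.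

I write down what is open. Where on the path does the transition state lie? Do the bonds change in one go, or is there a pause between them? How high is the climb?

I need conventions before any number. For bonding, bond orders are Wiberg bond orders in the IAO basis. For the energies, energies are given in electronic energy at B3LYP-D3(BJ)/def2-SVP in the gas phase, unless something else is named, and a barrier is counted from the complex of the two partners.

I walk the path from the reactant end. The thing to look at is the pair of contacts between the two molecules, from each end of the azide to its carbon. In the calculation, 2% into the stretch of the path in which the bonds change, the electronic energy at B3LYP-D3(BJ)/def2-SVP in the gas phase stands at 8.4 kcal/mol above the complex of the two partners; N9-C2 is 2.58 Å long (bond order 0.05), N5-C8 is 2.62 Å long (0.05).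

Next I want the top of the hill located. The computed path says that the transition state comes at 44% of the stretch of the path in which the bonds change. As a verdict on its position, judged by how far the bond changes have come, the transition state is early.

I step just past that place and look at the same two contacts again, their lengths and their bond orders, with the energy beside them. There, 49% into the stretch of the path in which the bonds change, the electronic energy at B3LYP-D3(BJ)/def2-SVP in the gas phase stands at 16.1 kcal/mol above the complex of the two partners; N9-C2 is 2.16 Å long (bond order 0.35), N5-C8 is 2.06 Å long (0.45).

How far along does each new bond reach its midpoint? For the bond at the substituted carbon, N9-C2 is half changed at 60% of the stretch of the path in which the bonds change. For the bond at the methylene end, N5-C8 is half changed at 53% of that stretch.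

Is there any pause on the way? On the shape of the whole change, along the path the bonds change in one stage.

That leaves the height. The path's own level yields a barrier of 16.4 kcal/mol in electronic energy above the complex of the two partners at B3LYP-D3(BJ)/def2-SVP in the gas phase. A second level on the same geometry returns a barrier of 21.4 kcal/mol in electronic energy above the complex of the two partners at ωB97M-V/def2-TZVP//B3LYP-D3(BJ)/def2-SVP in the gas phase.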